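Here on the board, `[Pd+:1](<-[OH:3][B-:2]([c:5]1cccs1)(O)O)(<-[P:4](C)(C)C)[c:6]1c(SC)c(cc(c1)-c1c(-c2cc(OC)c(OC)c(OC)c2)nco1)OC>>[Pd:1]([c:6]1c(SC)c(OC)cc(c1)-c1c(nco1)-c1cc(OC)c(c(c1)OC)OC)(<-[P:4](C)(C)C)([c:5]1sccc1)<-[OH:3][B:2](O)O`, C5 leaves B2 for Pd1. As drawn, the step is a transmetalation from boron to palladium. We work from the drawing first and the calculation after. Both energies and geometries were computed with OrbMol v2, a neural network potential. On palladium we read C6 of an aryl ring, which carries a methylthio group, a methoxy group and an oxazole ring bearing a trimethoxyphenyl group. The phosphine is trimethylphosphine, bound through P4. On boron we read C5 of a thienyl ring, at the carbon next to sulfur, together with hydroxy groups, and O3 is the hydroxy oxygen that gives its electrons to Pd1. At the start C5 is bound to B2 and already reaches the fourth site on Pd1. This is one step of the cycle, from a complex treated as formed. Now we turn to the forecast, made blind from this drawing.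

The forecaster began at the cationic, square-planar palladium and reasoned that the strong aryl donor on C6 left O3, opposite it, fairly labile. The compact, strongly donating phosphine lay opposite the site of C5, an added cost, for the incoming carbon had to build a full bond against a strong donor. The tetrahedral borate offered a polarised, electron-rich bond to C5, and the thienyl ring was a good nucleophile whose pi system could carry charge. With the ring through Pd1, O3, B2 and C5 preformed, little reorganisation seemed to remain beyond C5 becoming a true sigma bond while boron flattened towards neutral boric acid. Charge neutralisation between cation and anion in the gas phase favoured the step, and the forecaster settled on a low barrier. The saddle was placed somewhat early to central, with the bond to palladium well advanced and the bond to boron moderately stretched.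

Now we open the calculation. The potential imitates ωB97M-V/def2-TZVPD. We follow the bonds along the path. Pd1-C5 is 2.31 Å in the form it leaves, 2.15 Å in the transition state and 2.05 Å in the form it reaches. C5-B2 moves from 1.66 Å in the form it leaves to 2.02 Å in the transition structure. For the forming bond at the transition state the forecast came to 2.25 Å, 0.10 Å too long, and for the breaking bond at the transition state the forecast was 1.85 Å, 0.17 Å too short. B2-O3 comes to 1.47 Å in the transition structure, against 1.54 Å in the form it leaves and 1.40 Å in the form it reaches. The sum of the three oxygen-boron-oxygen angles at B2 is 331° in the form it leaves, 343° at the saddle and 360° in the form it reaches. At the transition state C5 stands opposite P4, and O3 opposite C6. The angle C6-Pd1-C5 is 105° in the form it leaves, 93° at the saddle point and 88° in the form it reaches. In the form it leaves Pd1-P4 is 2.23 Å, at the transition state 2.28 Å, in the form it reaches 2.33 Å. We come to the energies. The measure is gas-phase electronic energy, from the starting form. We land on a saddle point 9.5 kcal/mol above the start. The path was followed from a single starting conformer. The end lies at -0.9 kcal/mol against the start, which counts as level. The forecast of 8.5 kcal/mol for the barrier proved 1.0 kcal/mol too low.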